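The problem as it is set: take the step `O[c:8]1[cH:4][cH:3][cH:7][n:1]1[CH3:6]>>O[C:8]1=[N:1][C@H:7]([CH3:6])[CH:3]=[CH:4]1`, in which a methyl group changes its place on a five-membered ring. How high is the barrier, and what kind of transition state does the step have? On the convention of the answer: what follows is electronic energy with zero-point energy at B97-D3/def2-mSVP in the gas phase wherever nothing else is named, with each barrier counted from the reactant as the data set optimised it. The energies at B97-D3/def2-mSVP are those of the data set of Grambow, Pattanaik and Green; the set checked that the motion of the imaginary mode fits the bonds that change and reports no path followed down from the saddle point; bond orders, charges and any energy named at B3LYP-D3(BJ)/def2-SVP are ours, on the data set's geometries.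

What has to be known at the start is which bonds change, and the drawn structures tell that. In the reactant `[CH3:6][n:1]1[cH:7][cH:3][cH:4][c:8]1O` the methyl carbon C6 is bonded to the ring nitrogen N1, and the hydroxyl group stands on C8, the other ring neighbour of N1. In the product `[CH3:6][C@@H:7]1[CH:3]=[CH:4][C:8](O)=[N:1]1` C6 is bonded to C7. So C6-N1 breaks and C6-C7 forms. Around the ring, N1-C8 and C3-C4 rise to double bonds, C4-C8 drops to a single bond, and C7 becomes a carbon with four single bonds and a stereocentre. The reacting atoms N1, C6 and C7 make up a ring of three atoms at the saddle point.

What could be said of the barrier from the structures alone? The forecaster reasoned that the reactant is a well stabilised ring and that the product gives this stabilisation up. It reasoned also that a methyl group has no lone pair to hold it to both centres at once, so that it should have to bridge through a single carbon orbital. The forecaster concluded that the climb should stand above that of ordinary rearrangements. The calculation gives a barrier of 55.5 kcal/mol in electronic energy with zero-point energy at B97-D3/def2-mSVP in the gas phase (above the reactant as the data set optimised it). On the height of the barrier, the blind forecast of 58.0 kcal/mol for the barrier in electronic energy with zero-point energy at B97-D3/def2-mSVP in the gas phase (above the reactant as the data set optimised it) came out 2.5 kcal/mol too high.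

How do the two sides stand to each other in energy? The calculation gives a reaction energy of 2.3 kcal/mol in electronic energy with zero-point energy at B97-D3/def2-mSVP in the gas phase (between the two sides as the data set optimised them). For the way back it gives a 53.2 kcal/mol reverse barrier in electronic energy with zero-point energy at B97-D3/def2-mSVP in the gas phase (above the product as the data set optimised it).

Where does the methyl carbon sit at the saddle point? The forecaster pictured C6 bridging N1 and C7 and expected both partial bonds to be long. It expected the bond to nitrogen to be the slightly shorter of the two. For reference, the calculation gives C6-N1 at 1.45 Å in the reactant as the data set optimised it and C6-C7 at 1.54 Å in the product as the data set optimised it. The saddle point shows 2.01 Å for C6-C7 and 1.94 Å for C6-N1 at the transition state. On the forming bond, the forecast of 2.05 Å for C6-C7 came out 0.04 Å too long, which counts as a hit. On the breaking bond, the forecast of 1.95 Å for C6-N1 came out 0.01 Å too long, which counts as a hit.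

Lengths alone do not say how much bonding is left, and a second measure is needed: by bond order is meant the Wiberg bond order in the IAO basis, by charge the IAO charge, at B3LYP-D3(BJ)/def2-SVP on the data set's geometries. The calculation gives a bond order of 0.43 for C6-C7 at the transition state and a bond order of 0.45 for C6-N1. On how far each has come: C6-C7 stands at 43% of its change in bond order, and C6-N1 stands at 55% of its change in bond order. For the pair, on average the two forming and breaking bonds stand at 49% of their change in bond order.

What of the ring bonds? The saddle point has a bond order of 1.37 for N1-C8 and a bond order of 1.36 for C4-C8. On the other flank it has a bond order of 1.42 for C7-C3 and a bond order of 1.40 for C3-C4.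

Does charge gather anywhere? In the reactant the calculation finds N1 with a charge of -0.09 e in the reactant as the data set optimised it and C6 with a charge of -0.28 e. The saddle point has N1 with a charge of -0.27 e at the transition state and C6 with a charge of -0.27 e.

What remains is the kind of transition state: this is a central transition state.

The answer: a barrier of 55.5 kcal/mol in electronic energy with zero-point energy at B97-D3/def2-mSVP in the gas phase (above the reactant as the data set optimised it); a central transition state.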